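How high is the barrier for this shift, and what does its transition state look like, if all I have is the drawing?

Start with what the forecaster had in front of it. It could see the structures, the bonds that change, the level and the medium; it could see no number of the calculation. The step as drawn is `c1ccc(/[CH:7]=[CH:6]/[CH2:1][S:8][C:3]#[N:4])nc1>>c1ccc([C@H:7]([N:4]=[C:3]=[S:8])[CH:6]=[CH2:1])nc1`.

The step drawn here, read from left to right, is a [3,3]-sigmatropic rearrangement of an allylic cyanate or thiocyanate to an isocyanate or isothiocyanate.

Read the left side along the chain. The pyridine ring is joined to C7, C7 and C6 share the double bond, and C6 is joined to C1. C1 carries S8, and S8 carries the cyano group made of C3 and N4. On the right, N4 sits on C7, C3 links N4 and S8 in the isothiocyanate group, and C1 is the end of a vinyl group. The drawing asks for N4-C7 to form and S8-C1 to break. C1-C6 rises to a double bond, C6-C7 drops to a single bond, N4-C3 drops from a triple to a double bond, and C3-S8 gains double-bond character. The reacting atoms N4, C3, S8, C1, C6 and C7 make a ring of six atoms at the transition state.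

Now follow the forecaster's thinking. The forecaster reasoned that the pyridine ring on C7 would stabilise the reactant through conjugation with the C6-C7 double bond, and that the product would lose this conjugation. That loss should raise the barrier somewhat. The forecaster reasoned that the ring should also help C7 carry positive character during the departure of S8, and that this would partly compensate. The forecaster reasoned that the entropy cost of the cyclic arrangement would add to the barrier too. The forecaster argued that the ring on C7 would keep N4 a little further from C7 than in a bare allyl chain. The forecaster expected S8-C1 to be stretched well beyond its normal length, and it expected N4-C7 to be somewhat stretched as well. Bond making and bond breaking should be roughly balanced, so the forecaster judged the transition state central.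

Now for the calculation. Unless something else is named, an energy here is a free energy (harmonic, 1 atm) at ωB97M-V/def2-TZVP on geometries from B3LYP-D3(BJ)/def2-SVP in the gas phase and a barrier is counted from the reactant at its lowest located minimum. Level after level on the same structures (the saddle point and the minima on both sides, from B3LYP-D3(BJ)/def2-SVP), the barrier in free energy (harmonic, 1 atm) above the reactant at its lowest located minimum in the gas phase reads 18.8 kcal/mol at B3LYP-D3(BJ)/def2-SVP, 18.2 kcal/mol at B3LYP-D3(BJ)/6-31G(d), 19.9 kcal/mol at B3LYP-D3(BJ)/def2-TZVP, 26.2 kcal/mol at M06-2X/6-31G(d) and 27.7 kcal/mol at ωB97M-V/def2-TZVP. The blind forecast of 28.0 kcal/mol for the barrier in free energy (harmonic, 1 atm) above the reactant at its lowest located minimum at ωB97M-V/def2-TZVP//B3LYP-D3(BJ)/def2-SVP in the gas phase lies 0.3 kcal/mol over the calculated value and counts as a hit.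

For the whole step the calculation has a reaction energy that comes to -0.4 kcal/mol between the reactant and the product, each at its lowest located minimum, in free energy (harmonic, 1 atm) at ωB97M-V/def2-TZVP//B3LYP-D3(BJ)/def2-SVP in the gas phase. The saddle point between the two ends carries a single imaginary frequency of 224i cm-1. The path has a single stage.

Turn now to the two bonds that the drawing names. N4-C7 at 1.44 Å at the product end of the path describes the finished bond, and the optimised structure has N4-C7 at 2.11 Å at the transition state. The forecast of 2.25 Å for N4-C7 is 0.14 Å longer than the calculated value and counts as a hit.

The breaking bond starts with S8-C1 at 1.88 Å at the reactant end of the path, and then comes S8-C1 at 2.81 Å at the transition state. The forecast of 2.45 Å for S8-C1 is 0.36 Å shorter than the calculated value.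

Lengths are one measure, and the bonding itself is another. By bond order is meant the Wiberg bond order in the IAO basis, by charge the IAO charge, at B3LYP-D3(BJ)/def2-SVP. The two named bonds stand with a bond order of 0.32 for N4-C7 at the transition state and a bond order of 0.21 for S8-C1. In the allyl part the calculation has a bond order of 1.65 for C1-C6 and a bond order of 1.30 for C6-C7. In the part that came from the cyano group it has a bond order of 1.57 for C3-S8 and a bond order of 2.35 for N4-C3.

Set against the two ends of the path, N4-C7 stands at 33% of its change in bond order, and S8-C1 stands at 78% of its change in bond order. S8-C1 is further along than N4-C7 at the transition state. Bond making and bond breaking are thus less balanced than the forecaster expected. The two forming and breaking bonds have made 55% of their change in bond order on average at the transition state. As for the look of the saddle point as a whole, the blind forecast that the transition state would be central holds: this is a central transition state.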